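Notes to self on `N/[N:8]=[N+:3](\[O-:7])[CH:4]=O>>N/[N:8]=[N:3]\[O:7][CH:4]=O`. Start with what sits where in the drawn reactant `N/[N:8]=[N+:3](\[O-:7])[CH:4]=O`. N3 carries a formal positive charge and has three neighbours: the oxide oxygen O7 with its formal negative charge, the formyl carbon C4, and N8, to which it is double bonded. N8 in turn bears an amino group. C4 is a formyl carbon with one hydrogen and a carbonyl oxygen.

In the product `N/[N:8]=[N:3]\[O:7][CH:4]=O` the formyl group sits on O7, and both formal charges are gone. So the formyl carbon moves from nitrogen to the neighbouring oxygen: C4-O7 forms and C4-N3 breaks. O7 stays bonded to N3 throughout, so at the saddle point the reacting atoms N3, C4 and O7 form a ring of three atoms.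

The saddle point and the minima on both sides were optimised at B3LYP-D3(BJ)/def2-SVP; the other levels are single points on those structures. Convention for these notes: unless something else is named, an energy here is an electronic energy at B3LYP-D3(BJ)/def2-SVP in the gas phase, and a barrier is counted from the minimum at the reactant end of the path.

Questions to answer. How high is the climb for this formyl shift? How much does the number move when the level changes, and in which direction?

Shifts come ahead of the absolute values, going through the levels by name. Taking away the dispersion term and keeping everything else, in electronic energy in the gas phase, the change from B3LYP-D3(BJ)/def2-SVP to B3LYP/def2-SVP//B3LYP-D3(BJ)/def2-SVP moves the barrier, counted from the minimum at the reactant end of the path, by 0.4 kcal/mol, which counts as about the same. Next level along, in electronic energy in the gas phase, the change from B3LYP-D3(BJ)/def2-SVP to M06-2X/def2-TZVP//B3LYP-D3(BJ)/def2-SVP lowers the barrier, counted from the minimum at the reactant end of the path, by 1.6 kcal/mol. For the remaining level, in electronic energy in the gas phase, the change from B3LYP-D3(BJ)/def2-SVP to ωB97M-V/def2-TZVP//B3LYP-D3(BJ)/def2-SVP lowers the barrier, counted from the minimum at the reactant end of the path, by 2.2 kcal/mol.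

Now the barriers themselves in the same order. The calculation gives this: keeping the structures of the saddle point and of the minima on both sides as B3LYP-D3(BJ)/def2-SVP gave them, the barrier in electronic energy above the minimum at the reactant end of the path in the gas phase is 30.6 kcal/mol at B3LYP-D3(BJ)/def2-SVP, 30.1 kcal/mol at B3LYP/def2-SVP, 28.9 kcal/mol at M06-2X/def2-TZVP and 28.4 kcal/mol at ωB97M-V/def2-TZVP.

The other end of the path gets its own paragraph. How does the product minimum sit against the reactant minimum? At the geometry's own level the calculation gives a reaction energy in electronic energy between the minima at the two ends of the path at B3LYP-D3(BJ)/def2-SVP in the gas phase that comes to -11.1 kcal/mol. Then comes a reaction energy in electronic energy between the minima at the two ends of the path at B3LYP/def2-SVP//B3LYP-D3(BJ)/def2-SVP in the gas phase that comes to -11.6 kcal/mol. The third level gives a reaction energy in electronic energy between the minima at the two ends of the path at M06-2X/def2-TZVP//B3LYP-D3(BJ)/def2-SVP in the gas phase that comes to -13.7 kcal/mol. The fourth gives a reaction energy in electronic energy between the minima at the two ends of the path at ωB97M-V/def2-TZVP//B3LYP-D3(BJ)/def2-SVP in the gas phase that comes to -13.8 kcal/mol.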